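`O=[C:8]=[CH:7]Cl.COC(OC)[CH:5]=[O:6]>>COC(OC)[C@@H:5]1[C@H:7](Cl)[C:8](=O)[O:6]1`

`O=[C:8]=[CH:7]F.COC(OC)[CH:5]=[O:6]>>COC(OC)[C@H:5]1[C@@H:7](F)[C:8](=O)[O:6]1`

One class holds both reactions shown: taken from left to right as drawn, either one is a [2+2] cycloaddition of a ketene with a carbonyl compound to a beta-lactone.

Both the chloro member and the fluoro member start from the same aldehyde, whose carbonyl group is C5 double-bonded to O6 and whose neighbouring carbon bears two methoxy groups. Its partner on the left-hand side is a ketene in either case: C8 carries the ketene oxygen and is double-bonded to C7, and C7 carries one hydrogen and one halogen. So each left-hand side is two separate molecules, and each right-hand side is one. That one molecule has a four-membered ring made of C5, C7, C8 and O6, with a carbonyl oxygen on C8 and the dimethoxymethyl group on C5. The right-hand side has two bonds that the left-hand side lacks, in both members: C7-C5 forms and C8-O6 forms. C5-O6 drops to a single bond, and C7-C8 drops to a single bond. The one group changed between the two reactions is the halogen: chlorine in the chloro member, fluorine in the fluoro member. On the left-hand side of each it stands on C7, an atom whose bonds change. On the right-hand side it stands on C7 again, which is now a ring atom bonded to C5 and C8.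

Structures are not part of the comparison: reactants and products are those optimised at B3LYP-D3(BJ)/def2-SVP for both levels; reaction energies are ranked with their signs, the more negative being the lower, and not ranked at 1.0 kcal/mol or less apart; one definition serves both members: right-hand side less left-hand side, taken between the separate, relaxed molecules of the two sides; the four reaction energies are electronic energies, computed for the gas phase.

For the reaction energy at M06-2X/def2-TZVP the calculation returns -38.5 kcal/mol for the chloro member and -46.2 kcal/mol for the fluoro member; the fluoro member's reaction energy is the lower of the two, by 7.7 kcal/mol.

At ωB97M-V/def2-TZVP, -40.3 kcal/mol is computed as the reaction energy of the chloro member, -47.4 kcal/mol as that of the fluoro member, so that the fluoro member lies 7.1 kcal/mol lower.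

Subtracting the chloro member's reaction energy from the fluoro member's gives the energy of a formal exchange: the fluoro member's reaction forwards, the chloro member's backwards.

From M06-2X/def2-TZVP to ωB97M-V/def2-TZVP, -1.8 kcal/mol is the shift of the chloro member's reaction energy and -1.2 kcal/mol that of the fluoro member's; with its sign, the difference is -7.7 kcal/mol before and -7.1 kcal/mol after the change, 0.6 kcal/mol apart.

Within the class (461 counted pairs from 357 reactions), 0.3 kcal/mol is the median size of a difference's change, 1.6 kcal/mol that of a reaction energy's shift; in eight pairs out of ten the change is 0.5 kcal/mol or less; of 388 pairs with a lower member at M06-2X/def2-TZVP, that member is still the lower at ωB97M-V/def2-TZVP in 384, the other one in none, and the call is too close in 4; that count includes this pair.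

Given a further pair from this class, estimate the difference at ωB97M-V/def2-TZVP by the one at M06-2X/def2-TZVP; eight times out of ten the two lie within 0.5 kcal/mol; in 384 of the 388 ranked pairs the lower member stays the same; for a single reaction energy the median shift is 1.6 kcal/mol, two times the difference's 0.3 kcal/mol or more; the 0.5 kcal/mol reflects how the differences scatter, not how accurate either level is.

Carried over unchanged, this pair's difference would be off by 0.6 kcal/mol, outside the 0.5 kcal/mol allowed; the fluoro member stays the lower member, at M06-2X/def2-TZVP and at ωB97M-V/def2-TZVP.

How often such an estimate holds was counted on some computed cases of the class; for further cases it may hold less often.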